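The bonds to be made and broken can be read from `COC(=O)[C:7]1=[C:4](c2ccc(Cl)cc2)[C@H:5]2O[C@@H:2]1[CH:8]=[CH:1]2>>COC(=O)[C:7]#[C:4]c1ccc(Cl)cc1.o1[cH:5][cH:1][cH:8][cH:2]1`: C5-C4 and C2-C7 break, and no bond forms between atoms that stand apart in the reactant. As drawn, from left to right, this step is a retro-Diels-Alder loss of an alkyne from a 7-oxanorbornadiene to a furan. The reactant `COC(=O)[C:7]1=[C:4](c2ccc(Cl)cc2)[C@@H:5]2[CH:1]=[CH:8][C@H:2]1O2` is bicyclic, with C5 and C2 as its two bridgehead carbons, each bearing one hydrogen. Three bridges join these atoms. The ring oxygen is the one-atom bridge. C1 and C8 form a two-carbon bridge, joined by a double bond, with one hydrogen on each atom and C1 bonded to C5 and C8 bonded to C2. C4 and C7 form the other two-carbon bridge, also joined by a double bond, with C4 bonded to C5 and C7 bonded to C2. This second bridge carries both substituents: C4 bears a para-chlorophenyl group, and C7 bears a methyl ester group through its carbonyl carbon. The six carbons C2, C7, C4, C5, C1 and C8 make up a six-membered ring, and the oxygen spans it between C5 and C2, which gives two five-membered rings, each containing that oxygen. The two breaking bonds differ in their substitution: C5-C4 ends at the aryl-bearing carbon, and C2-C7 ends at the ester-bearing carbon. In the same step, C7-C4 rises to a triple bond, which gives an alkyne with the ester at one end and the aryl group at the other. C5-C1 and C8-C2 each rise to a double bond, and C1-C8 drops to a single bond, which leaves a five-membered furan ring. The geometries come from B3LYP-D3(BJ)/def2-SVP; the barriers, electronic energies in the gas phase, count from the reactant at its lowest located minimum. The barrier of this step: 34.9 kcal/mol at B3LYP/def2-SVP; 35.6 kcal/mol at B3LYP-D3(BJ)/def2-SVP; the move, +0.7 kcal/mol. Over 153 steps of the class, computed alike, that change has a median of -0.1 kcal/mol; its middle eight tenths run from -0.5 kcal/mol to +0.7 kcal/mol: this step lies at the upper edge of that span. Between B3LYP/def2-SVP and B3LYP-D3(BJ)/def2-SVP the class's median move is small, -0.1 kcal/mol: on a next step of this class computed alike it is the allowance that counts: 0.8 kcal/mol around the barrier at B3LYP/def2-SVP with the median added, as in eight of ten or more of these steps. This step's own sum, 34.8 kcal/mol, misses its barrier at B3LYP-D3(BJ)/def2-SVP by 0.8 kcal/mol: within the allowance.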